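Let us start with what is drawn on the board. One partner is `CC[C:5]#[N+:1][O-:3]`, an ethyl group on C5, then N1 with a formal positive charge and O3 with a formal negative one. The other is `C[N:8](C)/[CH:4]=[CH:6]/C=O`: the dimethylamino nitrogen N8 sits on C4, and the formyl group sits on C6. Two bonds form, C5-C4 and O3-C6. That gives `CCC1=NO[C@@H](C=O)[C@@H]1N(C)C`, a five-membered ring as drawn, with the amino group and the formyl group on neighbouring ring carbons.

How high is the climb? The forecaster reasoned that the amino group pushes into the alkene while the formyl group pulls. It reasoned that this conjugation steadies the starting alkene and that some of it would have to be given up on the way to the ring. The forecaster thought the dipole a reactive one, so it expected a barrier only somewhat above that of a plain enal. For the reaction energy, the forecaster argued that trading two pi bonds for two sigma bonds should release much energy, and that the lost conjugation would take some of it back.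

Before we write any energy, we fix our convention: the level is ωB97M-V/def2-TZVP//B3LYP-D3(BJ)/def2-SVP in the gas phase and the energies are given in electronic energy, unless something else is named; a barrier is counted from the separated molecules. For this saddle point we then write down a barrier in electronic energy above the separated molecules at ωB97M-V/def2-TZVP//B3LYP-D3(BJ)/def2-SVP in the gas phase that comes to 19.6 kcal/mol. The blind forecast of 13.0 kcal/mol for the barrier in electronic energy above the separated molecules at ωB97M-V/def2-TZVP//B3LYP-D3(BJ)/def2-SVP in the gas phase came out 6.6 kcal/mol too low. On the other side of the hill we have a -35.8 kcal/mol reaction energy in electronic energy between the separate, relaxed molecules of the two sides at ωB97M-V/def2-TZVP//B3LYP-D3(BJ)/def2-SVP in the gas phase. As for the depth of the product, the blind forecast of -42.0 kcal/mol for the reaction energy in electronic energy between the separate, relaxed molecules of the two sides at ωB97M-V/def2-TZVP//B3LYP-D3(BJ)/def2-SVP in the gas phase came out 6.2 kcal/mol too low.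

Now we keep the same saddle point and change the kind of energy. As the opening correction, going from electronic energy to electronic energy with zero-point energy at B3LYP-D3(BJ)/def2-SVP in the gas phase moves the barrier, counted from the separated molecules, by 0.5 kcal/mol, which counts as about the same. The enthalpy of activation is the enthalpy of the transition state minus that of the reactants, thermal terms included. Here going from electronic energy to enthalpy at B3LYP-D3(BJ)/def2-SVP in the gas phase moves the barrier, counted from the separated molecules, by 0.1 kcal/mol, which counts as about the same. The free energy is another matter: going from electronic energy to free energy (harmonic, 1 atm) at B3LYP-D3(BJ)/def2-SVP in the gas phase raises the barrier, counted from the separated molecules, by 13.9 kcal/mol. With the other treatment of the low modes, the calculation yields a barrier in free energy (low modes after Grimme, 1 atm) above the separated molecules at ωB97M-V/def2-TZVP//B3LYP-D3(BJ)/def2-SVP in the gas phase that comes to 34.1 kcal/mol. With the other standard state we get a barrier in free energy (low modes after Grimme, 1 M) above the separated molecules at ωB97M-V/def2-TZVP//B3LYP-D3(BJ)/def2-SVP in the gas phase that comes to 32.2 kcal/mol.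

Next, the same geometries at other levels: the barrier in electronic energy above the separated molecules in the gas phase, always with the saddle point and the minima on both sides as optimised at B3LYP-D3(BJ)/def2-SVP, comes to 15.4 kcal/mol at B3LYP-D3(BJ)/def2-SVP, 19.0 kcal/mol at B3LYP-D3(BJ)/def2-TZVP, 18.0 kcal/mol at PBE0-D3(BJ)/def2-TZVP, 20.4 kcal/mol at ωB97X-D/6-311+G(d,p) and 19.6 kcal/mol at ωB97M-V/def2-TZVP. Against the geometry's own level, in electronic energy in the gas phase, the change from B3LYP-D3(BJ)/def2-SVP to B3LYP-D3(BJ)/def2-TZVP//B3LYP-D3(BJ)/def2-SVP raises the barrier, counted from the separated molecules, by 3.6 kcal/mol.

The medium comes at the end. For acetonitrile, going from the gas phase to the SMD (solvation model based on density) continuum model of acetonitrile at B3LYP-D3(BJ)/def2-SVP, in electronic energy, raises the barrier, counted from the separated molecules, by 4.2 kcal/mol. For toluene, going from the gas phase to the SMD (solvation model based on density) continuum model of toluene at B3LYP-D3(BJ)/def2-SVP, in electronic energy, raises the barrier, counted from the separated molecules, by 3.0 kcal/mol.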